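I start from the drawing: `CCC(=O)/[CH:6]=[CH:4]/[CH:11]=[CH:8]\[CH:5]=[CH:2]/[CH:9]=[CH2:1]>>CCC(=O)[C@H:6]1[CH2:1]\[CH:9]=[CH:2]/[CH:5]=[CH:8]\[CH:11]=[CH:4]/1`. C1-C6 forms, and as drawn no bond breaks. C1-C9, C2-C5, C8-C11 and C4-C6 each drop to a single bond. C9-C2, C5-C8 and C11-C4 each rise to a double bond. I count the atoms of the new ring: the drawn product holds a ring of eight carbons.

Now the neighbours. C1 is a methylene end. C6 carries the ketone group, a carbonyl bearing an ethyl group, and it ends up as a ring carbon with one hydrogen. I write down what is open. How far has C1-C6 come at the saddle point? How far have the double bonds shifted along the chain? Does charge pass between the two chain ends as they meet? How high is the climb, and where does the step end?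

I take the forming bond now. The optimised transition state has a C1-C6 distance of 2.32 Å at the transition state. The same pair of carbons in the product shows a C1-C6 distance of 1.54 Å at the product end of the path. Distances alone leave the chain unread, so I turn to bond orders. The bond orders are of Wiberg's kind, in the IAO basis and the charges are IAO charges, at B3LYP-D3(BJ)/def2-SVP. The saddle point carries C1-C6 with a bond order of 0.29 at the transition state. C1-C6 stands at 25% of its change in bond order.

On to the chain. The bonds headed for double-bond character stand as C9-C2 with a bond order of 1.35, C5-C8 with a bond order of 1.37 and C11-C4 with a bond order of 1.38. The two bonds flanking the new one show C1-C9 with a bond order of 1.53 and C4-C6 with a bond order of 1.45. Inside the chain I read C2-C5 with a bond order of 1.47 and C8-C11 with a bond order of 1.46. The transition state is early. The transition state has the s-cis shape at the carbonyl group on C6.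

Next, the two ends. C1 starts with a charge of -0.25 e on C1 at the reactant end of the path and holds a charge of -0.23 e on C1 at the transition state. C6 starts with a charge of -0.18 e on C6 at the reactant end of the path and holds a charge of -0.16 e on C6 at the transition state.

Now the height. As drawn, from left to right, this step is an 8 pi electrocyclic ring closure of an octatetraene. The barrier is counted from the lowest conformer of the tetraene; the reactant end of the computed path is a coiled form of the chain that lies above that conformer, so a height counted from that end is smaller and is not the barrier of the reaction. Unless something else is named, barriers are counted from the reactant at its lowest located minimum and given in free energy (low modes after Grimme, 1 M), in the gas phase, at ωB97M-V/def2-TZVP//B3LYP-D3(BJ)/def2-SVP. The climb comes out as a barrier of 17.6 kcal/mol at ωB97M-V/def2-TZVP//B3LYP-D3(BJ)/def2-SVP in the gas phase, in free energy (low modes after Grimme, 1 M), above the reactant at its lowest located minimum. The step ends with a -7.6 kcal/mol reaction energy at ωB97M-V/def2-TZVP//B3LYP-D3(BJ)/def2-SVP in the gas phase, in free energy (low modes after Grimme, 1 M), between the reactant and the product, each at its lowest located minimum.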